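In the ketene `Brc1ccc([C:6]([CH:2]=[C:9]=[O:1])=[O:7])cc1` a 4-bromophenyl group sits on C6, the carbonyl carbon bound to C2, and C2 is in turn bound to the ketene carbon C9. In `c1ccc(O[C:6]([CH:2]=[C:9]=[O:1])=[O:7])cc1` the same position carries a phenoxy group, attached to C6 through its own oxygen. Everything else is common to both members, including the partner, formaldehyde, drawn as `[CH2:10]=[O:8]`. The reaction of the 4-bromophenyl member is `Brc1ccc([C:6]([CH:2]=[C:9]=[O:1])=[O:7])cc1.[CH2:10]=[O:8]>>Brc1ccc([C:6]2=[CH:2][C:9](=[O:1])[O:8][CH2:10][O:7]2)cc1`. Two bonds form, O7-C10 and C9-O8, while C6-C2 rises to a double bond and O7-C6, C2-C9 and O8-C10 each drop to a single bond. The product `[O:1]=[C:9]1[CH:2]=[C:6](c2ccc(Br)cc2)[O:7][CH2:10][O:8]1` holds a six-membered ring, and `[O:1]=[C:9]1[CH:2]=[C:6](Oc2ccccc2)[O:7][CH2:10][O:8]1` is its phenoxy counterpart. The group that changes stands on C6, an atom that forms no new bond of its own but lies next to O7, and C2 stands between C6 and C9.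

The forecaster reasoned that the decisive event would be the attack of O8 on C9 and that the barrier would depend mainly on how electrophilic C9 stays. It argued that the phenoxy oxygen would pass lone-pair density through C6 and C2 toward C9 and soften its positive character, but that route is mistaken: the ketene is cross-conjugated at C6, so resonance carries that density to O7, not C9. The 4-bromophenyl ring was expected to leave C9 fully electrophilic. The forecaster expected the 4-bromophenyl member to have the lower barrier, and it guessed a size for the gap.

The level is ωB97M-V/def2-TZVP//B3LYP-D3(BJ)/def2-SVP in the gas phase and the energies are given in electronic energy, unless something else is named; a barrier is counted from the separated molecules. The blind forecast that the 4-bromophenyl member would have the lower barrier holds: the barrier in electronic energy above the separated molecules at ωB97M-V/def2-TZVP//B3LYP-D3(BJ)/def2-SVP in the gas phase for the 4-bromophenyl member, 3.0 kcal/mol, is lower than that for the phenoxy member, 4.4 kcal/mol. On the size of the gap, the blind forecast of 2.0 kcal/mol for the gap by which the 4-bromophenyl member would lie below the other, both barriers taken in electronic energy above the separated molecules at ωB97M-V/def2-TZVP//B3LYP-D3(BJ)/def2-SVP in the gas phase, came out 0.6 kcal/mol too large, which counts as a hit. In the calculation, the barrier in electronic energy above the separated molecules at ωB97M-V/def2-TZVP//B3LYP-D3(BJ)/def2-SVP in the gas phase of the phenoxy member lies 1.4 kcal/mol above that of the 4-bromophenyl member.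

The transition states come next. O7-C10 ends on the oxygen bound to C6, and its length is the next question. O7-C10 at the transition state of the 4-bromophenyl member, 2.20 Å, is longer than that bond at the transition state of the phenoxy member, 2.14 Å. C9-O8 joins the formaldehyde oxygen to the ketene carbon. C9-O8 at the transition state of the phenoxy member, 2.01 Å, is shorter than that bond at the transition state of the 4-bromophenyl member, 2.17 Å. Each member also has its own pair of distances: O7-C10 at the transition state of the 4-bromophenyl member, 2.20 Å, and C9-O8, 2.17 Å, are about the same, while O7-C10 at the transition state of the phenoxy member, 2.14 Å, is longer than C9-O8, 2.01 Å.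

How far the bonds have come is a matter of bond order, and the bond orders are of Wiberg's kind, in the IAO basis, at B3LYP-D3(BJ)/def2-SVP. The mean share of their change in bond order that the two forming bonds have made at the transition state of the 4-bromophenyl member, 15%, is smaller than that at the transition state of the phenoxy member, 23%, and the transition state is early in both members. How evenly the two bonds change is the next point, and the synchronicity at the transition state of the phenoxy member, 0.84, is smaller than that at the transition state of the 4-bromophenyl member, 0.96. At the end of the step, the reaction energy in electronic energy between the separate, relaxed molecules of the two sides at ωB97M-V/def2-TZVP//B3LYP-D3(BJ)/def2-SVP in the gas phase for the 4-bromophenyl member, -34.9 kcal/mol, is lower than that for the phenoxy member, -24.9 kcal/mol. For the method of the geometries, the barrier in electronic energy above the separated molecules at B3LYP-D3(BJ)/def2-SVP in the gas phase for the phenoxy member, -0.3 kcal/mol, is higher than that for the 4-bromophenyl member, -2.1 kcal/mol.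

How does the O7-C10 distance at the transition state go with the barrier in this pair?

In this pair the lower barrier in electronic energy above the separated molecules at ωB97M-V/def2-TZVP//B3LYP-D3(BJ)/def2-SVP in the gas phase goes with the longer O7-C10 distance at the transition state.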